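`C[C:2](=[O:7])[N:4](c1cccc(F)c1)[SiH3:9]>>C/[C:2]([O:7][SiH3:9])=[N:4]\c1cccc(F)c1`

`C[C:2](=[O:7])[N:4](C1OCCO1)[SiH3:9]>>C/[C:2]([O:7][SiH3:9])=[N:4]\C1OCCO1`

One class holds both reactions shown: taken from left to right as drawn, either one is a 1,3-shift of a silyl group from nitrogen to oxygen.

The single change between the two structures is the group on N4: a 3-fluorophenyl group in the 3-fluorophenyl member, a 1,3-dioxolan-2-yl group in the 1,3-dioxolan-2-yl member. The 3-fluorophenyl group is a six-membered carbon ring, with one fluorine two ring bonds from the carbon bound to nitrogen. The 1,3-dioxolan-2-yl group is a five-membered ring with two oxygen atoms, bound to nitrogen through the ring carbon between them. On the left-hand side of either reaction, N4 carries the silyl group through Si9 and a single bond to C2, and C2 carries a double bond to O7. On the right-hand side, the silyl group stands on O7. The Si9-O7 bond is new, and the Si9-N4 bond is lost. N4-C2 rises to a double bond, and C2-O7 drops to a single bond. On both sides the changed group stands directly on N4, an atom whose bonds change, and next to C2; on the left-hand side it is also next to Si9.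

The reaction energies compared are electronic ones, for the gas phase; lower means further towards the negative; at 1.0 kcal/mol or less apart, two reaction energies are too close to call; one definition serves both members: right-hand side less left-hand side, taken between the reactant and the product, each at its lowest located minimum; the same structures, those optimised at B3LYP-D3(BJ)/def2-SVP, are used at both levels. At M06-2X/def2-TZVP, -0.5 kcal/mol is computed as the reaction energy of the 3-fluorophenyl member, 1.9 kcal/mol as that of the 1,3-dioxolan-2-yl member: a difference of 2.4 kcal/mol, and the 3-fluorophenyl member lies lower. The 3-fluorophenyl member's reaction energy at ωB97M-V/def2-TZVP amounts to 0.8 kcal/mol, the 1,3-dioxolan-2-yl member's to 3.0 kcal/mol; the 3-fluorophenyl member's reaction energy is the lower of the two, by 2.2 kcal/mol. The difference, the 1,3-dioxolan-2-yl member's reaction energy less the 3-fluorophenyl member's, is what a formal exchange would cost or give: the 1,3-dioxolan-2-yl member's reaction forwards together with the 3-fluorophenyl member's backwards. From M06-2X/def2-TZVP to ωB97M-V/def2-TZVP, +1.3 kcal/mol is the shift of the 3-fluorophenyl member's reaction energy and +1.1 kcal/mol that of the 1,3-dioxolan-2-yl member's: the difference goes from +2.4 kcal/mol to +2.2 kcal/mol, a change of 0.2 kcal/mol. From 171 reactions of this class 244 pairs were formed and counted: by size, reaction energies shift by 0.9 kcal/mol in the median and differences change by 0.1 kcal/mol; eight in ten differences change by no more than 0.4 kcal/mol; of 109 pairs with a lower member at M06-2X/def2-TZVP, that member is still the lower at ωB97M-V/def2-TZVP in 93, the other one in none, and the call is too close in 16; that count includes this pair. Looking ahead to the next pair of this class, no correction is applied: the difference at M06-2X/def2-TZVP is taken over at ωB97M-V/def2-TZVP, and eight times out of ten that misses by 0.4 kcal/mol or less; in 93 of the 109 ranked pairs the lower member stays the same; one reaction energy alone shifts by 0.9 kcal/mol in the median, at least double the 0.1 kcal/mol of a difference; the accuracy of either level is not what these counts test. This pair: a change of 0.2 kcal/mol in the difference, within the 0.4 kcal/mol that covers eight pairs in ten; and the 3-fluorophenyl member keeps the lower reaction energy from M06-2X/def2-TZVP to ωB97M-V/def2-TZVP.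

How often such an estimate holds was counted on some computed cases of the class; for further cases it may hold less often.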